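Bonds to make and break in `C[SiH:8](C)[CH2:2]/[CH:9]=[CH:4]/c1ccccc1>>C[SiH:8](C)[C@@H:4](c1ccccc1)[CH:9]=[CH2:2]`: Si8-C4 has to form and Si8-C2 has to break. The step drawn here, read from left to right, is a 1,3-silyl shift of an allylsilane.

Reactant, for later me: Si8 carries two methyl groups and one hydrogen, and its fourth bond goes to the methylene carbon C2. C2 is joined by a single bond to C9, which carries one hydrogen. C9 is joined by a double bond to C4, and that double bond is drawn trans. C4 carries one hydrogen and a phenyl ring. The reactant has no stereocentre. The phenyl ring is the only ring anywhere in the step, on either side, and it is bonded to C4 on both sides.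

Now the changes along the three-carbon chain. C2, C9 and C4 stay joined in the same sequence, so no carbon-carbon bond is made or broken outright. Silicon swaps one end of the chain for the other. C2-C9 rises to a double bond. C9-C4 drops to a single bond. Si8 keeps both methyl groups and its hydrogen, and none of those bonds is on the list of changes.

What is new in the product: the silicon-carbon bond Si8-C4 and a terminal double bond C2-C9. C4 now bears four different groups (Si8, hydrogen, the phenyl ring and C9). It is a stereocentre, drawn as a single enantiomer. C2 is now a methylene end with no bond to silicon.

Electronic energies in the gas phase, barriers from the reactant at its lowest located minimum; both levels on geometries from B3LYP-D3(BJ)/def2-SVP. From B3LYP/def2-SVP to B3LYP-D3(BJ)/def2-SVP this step's barrier goes from 50.8 kcal/mol to 48.3 kcal/mol: by -2.5 kcal/mol. Its class, 135 steps computed alike, has a median of -1.6 kcal/mol for that change, with eight of ten from -2.6 kcal/mol to -0.4 kcal/mol: this step lies inside that span. Add the class's median to a barrier at B3LYP/def2-SVP: in eight of ten or more of these steps the sum lay within 1.2 kcal/mol of the barrier at B3LYP-D3(BJ)/def2-SVP; on a next step of the class allow for as much. For this step the sum is 49.2 kcal/mol and the barrier at B3LYP-D3(BJ)/def2-SVP 48.3 kcal/mol: 0.9 kcal/mol apart, within the allowance; with nothing added the two barriers lie 2.5 kcal/mol apart; this step is itself among the 135 steps counted.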